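As drawn, `C[CH2:1]/[C:6](N)=[NH+]\[CH-:8]O` carries its formal charges on neighbouring atoms: the positive charge on the nitrogen bonded to C6, the negative charge on C8, which also bears a hydroxyl group. C6 holds an amino group and is bonded to C1, a carbon with a methyl group and the hydrogen H1. In the product `C/[CH:1]=[C:6](/N)N[CH2:8]O` that hydrogen sits on C8 and no formal charge remains. Two bonds to hydrogen are involved in the step: C1-H1 breaks and C8-H1 forms. In the drawn structures C6-C1 rises to a double bond, and the double bond between C6 and the charged nitrogen drops to a single bond. The reacting atoms, with the nitrogen between C6 and C8, close a ring of five atoms at the transition state.

The forecaster reasoned that the negatively charged carbon would act as a strong internal base toward a hydrogen made acidic by the neighbouring cationic unit. It reasoned that cancelling the two charges should release much energy, so that the saddle point should come early and the climb should stay below that of a comparable shift in a neutral hydrocarbon. The breaking bond was expected to be only moderately stretched. The forming bond was expected to be still long, since the forecaster thought the five-membered ring would force an angled approach. Counted in bond order, the forecaster expected the breaking bond to have progressed further than the forming one.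

At the saddle point the calculation gives 1.61 Å for C8-H1 and 1.33 Å for C1-H1 at the transition state. On the forming bond, the forecast of 1.40 Å for C8-H1 came out 0.21 Å too short. On the breaking bond, the forecast of 1.32 Å for C1-H1 came out 0.01 Å too short, which counts as a hit.

How far each bond has come calls for a definition: bond orders are Wiberg bond orders in the IAO basis and charges are IAO charges, at B3LYP-D3(BJ)/def2-SVP. By that count C1-H1 has made 42% of its change in bond order at the transition state, and C8-H1 has made 40% of its change in bond order. The calculation further finds that along the path C1-H1 and C8-H1 change together. On the relative progress of the two bonds, the blind forecast that C1-H1 would be further along than C8-H1 at the transition state stays open: the calculation does not settle it.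

The energies come next, and their convention is this: barriers are counted from the minimum at the reactant end of the path; unless something else is named they are given in electronic energy, in the gas phase, at ωB97M-V/def2-TZVP//B3LYP-D3(BJ)/def2-SVP. The calculation gives a barrier of 10.8 kcal/mol in electronic energy above the minimum at the reactant end of the path at ωB97M-V/def2-TZVP//B3LYP-D3(BJ)/def2-SVP in the gas phase. The step ends with a reaction energy of -44.9 kcal/mol in electronic energy between the minima at the two ends of the path at ωB97M-V/def2-TZVP//B3LYP-D3(BJ)/def2-SVP in the gas phase. On the height of the climb, the blind forecast of 11.0 kcal/mol for the barrier in electronic energy above the minimum at the reactant end of the path at ωB97M-V/def2-TZVP//B3LYP-D3(BJ)/def2-SVP in the gas phase came out 0.2 kcal/mol too high, which counts as a hit.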